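At the reactant end of the path, before any bond has started to change, the molecule is one open chain with a pyridine ring at one end, and the step as drawn is `c1ccc([C:2](/[CH:8]=[CH:1]/COC[CH:7]=[CH2:6])=[CH2:9])nc1>>c1ccc([C:2]2=[CH:8][C@H:1]3COC[C@@H:7]3[CH2:6][CH2:9]2)nc1`. The step drawn here, read from left to right, is an intramolecular Diels-Alder reaction.

Which atoms make up the diene? Four carbons in a row: C9, C2, C8 and C1. C2-C9 and C1-C8 are its two double bonds, and C8-C2 is the single bond between them.

What sits on these four carbons? C2 bears the pyridine ring, joined through the ring carbon next to the ring nitrogen, and it carries no hydrogen. C9 is a methylene end with two hydrogens. C8 carries one hydrogen and no other group. C1 carries one hydrogen and a methylene group, the start of the link to the other reacting unit.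

Where is the partner double bond? It stands in the same molecule. From C1 the chain runs through a methylene group, an oxygen atom and a second methylene group to C7. C7-C6 is the double bond at the far end of this chain. C7 carries one hydrogen and the link, and C6 is a methylene end with two hydrogens.

Which bonds change? Two bonds form: C1-C7 forms between the linked carbons, and C9-C6 forms between the two methylene ends. No bond breaks. C8-C2 rises to a double bond. C1-C8 drops to a single bond, C2-C9 drops to a single bond, and C7-C6 drops to a single bond.

What does the product look like? It has a new six-membered ring of the carbons C2, C8, C1, C7, C6 and C9, with one double bond, C8-C2. The pyridine ring still stands on C2, and C8 still carries its hydrogen. C9 and C6 are now neighbouring methylene groups of that ring. C1 and C7 each carry one hydrogen, and both also belong to a five-membered ring that holds the two methylene groups of the link and the oxygen atom.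

Counted from the minimum at the reactant end of the path, the energies are electronic, at B3LYP-D3(BJ)/def2-SVP in the gas phase; how far a bond has come is measured by the share made of its change in Wiberg bond order from end to end of the path. This step's barrier is 17.9 kcal/mol and its reaction energy -37.8 kcal/mol. The saddle point has C1-C7 at 2.25 Å (bond order 0.29) and C9-C6 at 2.28 Å (bond order 0.35).

On the mean the two forming bonds have come 32% of their way at the saddle point; the 166 steps of its class computed alike show a median of 35%, eight of ten between 33% and 38%: this step lies at the lower edge of that span, within a point of its end. Up to a reaction energy of -36.3 kcal/mol, their median, these steps make up the more downhill half, with saddle points at a median of 34%; the other half at 37%: in this class the bonds have come less far at the saddle points of the more downhill steps; this step is of the more downhill half. Three classes, computed alike and ordered by their median reaction energies, each with that median and, behind it, the median of how far the bonds have come at its saddle points: this step's class, 166 steps: -36.3 kcal/mol, 35%; a 4 pi electrocyclic ring closure of a pentadienyl cation, 43 steps: -19.5 kcal/mol, 29%; a [1,5]-sigmatropic hydrogen shift, 508 steps: -3.4 kcal/mol, 49%. Eight of ten or more of the steps of this step's class keep within 3 points of its median; allow for as much on a next step of the class; less far the more downhill that next step is.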